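As drawn in `Clc1ccc([C:9]#[N+:6][S-:8])cc1.OC[C:1]#[CH:2]>>OC[c:1]1[s:8][n:6][c:9](-c2ccc(Cl)cc2)[cH:2]1`, C9 carries a phenyl ring with a chlorine atom para to it, and this is the only substituent on the three-atom chain C9, N6, S8. On the other molecule, C1 carries a hydroxymethyl group and C2 carries one hydrogen. The chlorinated molecule is a nitrile sulfide: C9 is triply bonded to N6, N6 bears a formal positive charge, and the terminal S8 bears a formal negative charge. Its partner is propargyl alcohol, a primary alcohol whose carbon chain ends in the triple bond C2-C1. The hydroxyl oxygen stands on the methylene carbon attached to C1. The two ends of the three-atom chain meet the two alkyne carbons. The sulfur end meets the substituted alkyne carbon, where S8-C1 forms, and the aryl-bearing carbon meets the unsubstituted alkyne carbon, where C9-C2 forms. In the same step, C9-N6 drops to a double bond and C2-C1 drops to a double bond, and no bond breaks. The new ring has five atoms, and the product carries no formal charge.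

For this reaction's class there is a card (the numbers of one class's reactions, counted together), made from 39 reactions that we computed ourselves; as drawn, each is a 1,3-dipolar cycloaddition of a nitrile sulfide to an alkyne; these reactions all pair a nitrile sulfide with a terminal alkyne; where a reaction has more than one path, the card counts the one that bonds the substituted carbon of the alkyne to the sulfur end of the dipole. From one of the card's reactions to the next the group on the nitrile sulfide's carbon and the group on the triple bond change; nothing else that is drawn differs among them. All energies here are electronic, at ωB97M-V/def2-TZVP//B3LYP-D3(BJ)/def2-SVP in the gas phase, and a barrier is measured from the separated molecules. Eight of ten barriers of the card lie between 9.1 kcal/mol and 11.8 kcal/mol; the median is 11.0 kcal/mol. As an estimate for a member left out, the median of the others has a mean absolute error of 1.0 kcal/mol; for 90% of the members it lies within two kcal/mol. Made without this reaction, the estimate is 11.1 kcal/mol. This reaction's own calculation finds a barrier of 9.3 kcal/mol. That lies inside the span of the card's middle eight tenths. By 1.8 kcal/mol the estimate is too high: a miss larger than the card's mean error, 1.0 kcal/mol. At the saddle point, for C9-C2 the card's middle eight tenths run from 2.22 Å to 2.34 Å, the card's estimate is 2.25 Å, the calculated length 2.27 Å; for S8-C1 the card's middle eight tenths run from 2.74 Å to 3.02 Å, the card's estimate is 2.88 Å, the calculated length 2.80 Å.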